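Let us put both reactions on the board and read them as drawn. The azide `C[Si](C)(C)[N:5]=[N+:2]=[N-:8]` is common to both: the trimethylsilyl group sits on N5, N2 stands in the middle, and N8 is the open end of the chain. Its partner in the methyl member is `[CH2:7]=[C:3](C)C`, and in the formyl member it is `[CH2:7]=[C:3](C)C=O`. Each alkene has a bare methylene end, C7, and a C3 that carries one methyl group. The group we vary is the second one on C3, and it sits directly on a reacting atom. N5-C3 forms and N8-C7 forms, and a ring of five atoms closes.

What can we say before any numbers go up? The forecaster reasoned that the occupied orbital of the azide would interact mainly with the empty orbital of the alkene. It expected a conjugated formyl group to lower that empty orbital sharply and to put its largest lobe on C7, where N8 would attach. The forecaster reasoned that two alkyl groups would raise the empty orbital and leave the methyl member with no such activation. The forecaster concluded that the formyl member would have the lower barrier, and it guessed a size for the gap.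

Barriers are counted from the separated molecules; unless something else is named they are given in electronic energy, in the gas phase, at ωB97M-V/def2-TZVP//B3LYP-D3(BJ)/def2-SVP. Turning to the calculation and the order of the two barriers, the blind forecast that the formyl member would have the lower barrier holds: the barrier in electronic energy above the separated molecules at ωB97M-V/def2-TZVP//B3LYP-D3(BJ)/def2-SVP in the gas phase for the formyl member, 20.0 kcal/mol, is lower than that for the methyl member, 24.1 kcal/mol. Written as one difference, the barrier in electronic energy above the separated molecules at ωB97M-V/def2-TZVP//B3LYP-D3(BJ)/def2-SVP in the gas phase of the formyl member lies 4.1 kcal/mol below that of the methyl member. The blind forecast of 5.0 kcal/mol for the gap by which the formyl member would lie below the other, both barriers taken in electronic energy above the separated molecules at ωB97M-V/def2-TZVP//B3LYP-D3(BJ)/def2-SVP in the gas phase, came out 0.9 kcal/mol too large, which counts as a hit.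

Now we look at each transition state, one bond at a time. Bond orders are Wiberg bond orders in the IAO basis, at B3LYP-D3(BJ)/def2-SVP. We begin at the changed carbon, with N5-C3, and with the mean of the two forming bonds. The two members are about the same in the mean share of their change in bond order that the two forming bonds have made and the share of its change in bond order that N5-C3 has made, all at the transition state. Then we walk to the other end of the new ring, to the methylene carbon and N8-C7. In the optimised structures, the share of its change in bond order that N8-C7 has made at the transition state of the methyl member, 41%, is smaller than that at the transition state of the formyl member, 49%. How evenly do the two forming bonds change in each member? The synchronicity at the transition state of the methyl member, 0.90, is larger than that at the transition state of the formyl member, 0.81.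

And where does each step end? The reaction energy in electronic energy between the separate, relaxed molecules of the two sides at ωB97M-V/def2-TZVP//B3LYP-D3(BJ)/def2-SVP in the gas phase for the formyl member, -21.4 kcal/mol, is higher than that for the methyl member, -23.3 kcal/mol. We finish with one last pair of barriers on the board, where the barrier in electronic energy above the separated molecules at B3LYP-D3(BJ)/def2-SVP in the gas phase for the formyl member, 13.0 kcal/mol, is lower than that for the methyl member, 18.0 kcal/mol.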